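`CS[C:4]([O:9][CH2:3][C:7](c1ccc([N+](=O)[O-])cc1)=[CH2:2])=[S:1]`

Ring to hold on to: at the saddle point the reacting atoms S1, C4, O9, C3, C7 and C2 form a ring of six atoms, a chair. The reaction as drawn is `CS[C:4]([O:9][CH2:3][C:7](c1ccc([N+](=O)[O-])cc1)=[CH2:2])=[S:1]>>CS[C:4](=[O:9])[S:1][CH2:2][C:7](c1ccc([N+](=O)[O-])cc1)=[CH2:3]`. As drawn, from left to right, this step is a concerted [3,3] rearrangement of an O-allylic thiono compound to the S-allylic thiolo compound.

Start with the reactant, `[CH2:2]=[C:7]([CH2:3][O:9][C:4](=[S:1])SC)c1ccc([N+](=O)[O-])cc1`. C4 is the carbon of the thiono group: it has a double bond to S1, a single bond to O9, and a single bond to a sulfur that carries a methyl group. O9 joins C4 to the methylene carbon C3, and C3 is bonded to C7. C7 is an alkene carbon, with a double bond to the terminal methylene C2 and a single bond to a benzene ring. That ring carries a nitro group para to C7. S1 and C2 are unbonded in the reactant.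

Now the bonds. S1-C2 forms, and O9-C3 breaks. C4-O9 rises to a double bond, and S1-C4 drops to a single bond. C3-C7 rises to a double bond, and C7-C2 drops to a single bond.

New in the product, `[CH2:3]=[C:7]([CH2:2][S:1][C:4](=[O:9])SC)c1ccc([N+](=O)[O-])cc1`: C4 is now a carbonyl carbon, with O9 as its doubly bonded oxygen and two sulfurs on it, S1 and the one bearing the methyl group. S1 now links C4 to C2, which is a methylene between S1 and C7. C3 is now the terminal methylene of the alkene.

In this class one molecule passes through the saddle point; level, geometries and harmonic frequencies: B3LYP-D3(BJ)/def2-SVP; an ideal gas, 298.15 K, 1 atm; barriers count from the reactant at its lowest located minimum. A Gibbs free energy of activation adds to the electronic barrier the changes in zero-point energy, thermal enthalpy and, times minus the temperature, entropy. A correction of -0.8 kcal/mol leads from this step's barrier of 24.5 kcal/mol in electronic energy to 23.7 kcal/mol in free energy. In the 236 steps counted for this class the median correction is -0.9 kcal/mol, four in five from -1.6 kcal/mol to -0.1 kcal/mol; this step's correction lies inside that range. Taking 0.9 kcal/mol off the electronic barrier of each of these steps gave the one in free energy to within 0.8 kcal/mol in at least four cases in five: the margin to keep. Checked on this step itself: 23.6 kcal/mol from the rule, 23.7 kcal/mol from the calculation, a distance of 0.1 kcal/mol, inside the margin.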